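`c1(F)ccc(N(C(=O)c2cnc(OCF)cn2)C[CH:1]=[CH2:4])[c:7]c1[C@]1(C#CC)C2(CC(F)(C2)F)COC(=N1)N`

Which bonds have to be made and broken among C4, C7 and C1 in `c1(F)ccc(N(C(=O)c2cnc(OCF)cn2)C[CH:1]=[CH2:4])[c:7]c1[C@]1(C#CC)C2(CC(F)(C2)F)COC(=N1)N>>N1(C(=O)c2cnc(OCF)cn2)C[CH:1][CH2:4][c:7]2c1ccc(F)c2[C@@]1(C2(CC(C2)(F)F)COC(N)=N1)C#CC`? Comparing the two sides, C4-C7 forms, C4-C1 becomes a single bond, and no drawn bond breaks outright. In kind, the step is a six-membered ring closure by an aryl radical onto an allyl group.

Ahead of any number, what sits around these atoms? C7 is a carbon of the fluorinated benzene ring and carries no hydrogen. One of its ring neighbours bears the amide nitrogen, and the other bears the ring carbon that also holds the propynyl group. C4 is the terminal methylene of the allyl group, and C1 is its inner carbon, one methylene away from that nitrogen. In the product, C1 is the radical centre and keeps one hydrogen.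

What has to be known about the transition state? How close are C4 and C7 there, and how long is the allyl double bond? The transition state has C4-C7 at 2.31 Å at the saddle and C4-C1 measuring 1.35 Å at the saddle. A length needs a reference, so which values belong beside these? The allyl group of the reactant has C4-C1 at 1.32 Å at the path's reactant end. The closed ring has C4-C7 at 1.52 Å in the path's last minimum, beside a C4-C1 separation of 1.49 Å at the product end.

Two questions remain: how high is the climb, and where does the step land? Here energies are gas-phase free energy (low modes after Grimme, 1 atm and 298 K), counted from the reactant-side minimum. The origin of geometries and energies is OrbMol v2 (a neural network potential). The step has a 6.6 kcal/mol barrier. For its balance, the computation shows a reaction energy of -29.0 kcal/mol, between the two end minima. One initial conformer underlies the barrier. The potential mimics ωB97M-V/def2-TZVPD.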